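What could the forecaster see? Only the drawn molecules, the bonds that change, and the method that was asked for. No energy and no length of the calculation. I start from the same place.

The reactant is `NC[C@H](N)C=O`, with labels `N[C@H:7]([CH:1]=O)[CH2:4][NH2:3]`. C7 carries an amino group, the aldehyde carbon C1 and the methylene carbon C4. C4 carries the amine nitrogen N3. The products are `[CH2:4]=[CH:7]N` and `[NH2:3][CH:1]=O`. I read the changes off the drawing. N3-C1 forms. C7-C1 breaks. C4-N3 breaks. C7-C4 rises to a double bond. The reacting atoms N3, C1, C7 and C4 close a ring of four atoms at the transition state.

Now the forecast. The forecaster reasoned that two breaking bonds and one forming bond would all have to be partly present around a nearly square array, with poor overlap. It reasoned that the lone pair on N3 should attack C1 readily, that the amino group on C7 should help the developing double bond, and that the new amide should be a stable product. The forecaster thought that these helps would reduce the cost of the four-membered array but could not remove it, so a high barrier was expected. For the geometry, the forecaster argued that attack on the carbonyl carbon should run in front, so N3-C1 should already carry real bonding while still being stretched beyond a normal single bond. C7-C1 was expected to be stretched beyond a normal carbon-carbon bond yet to stay short of full rupture. The forecaster judged that the reaction should release little or no energy, so the transition state should be central.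

I turn to the calculation, geometry first. I take the forming bond. The optimised saddle point has an N3-C1 distance of 1.55 Å at the transition state, on the way to an N3-C1 distance of 1.35 Å at the product end of the path. The blind forecast of 1.65 Å for N3-C1 at the transition state came out 0.10 Å too long, which counts as a hit.

Next the carbon-carbon bond. It starts from a C7-C1 distance of 1.52 Å at the reactant end of the path. At the saddle point I find a C7-C1 distance of 1.85 Å at the transition state. On this length, the forecast of 2.05 Å for C7-C1 came out 0.20 Å too long.

The third bond of the ring goes from a C4-N3 distance of 1.45 Å at the reactant end of the path to a C4-N3 distance of 1.98 Å at the transition state.

How far has each bond come? A word on the bookkeeping: the charges are IAO charges and the bond orders are of Wiberg's kind, in the IAO basis, at B3LYP-D3(BJ)/def2-SVP. In bond order, N3-C1 stands at 64% of its change in bond order at the transition state, and C7-C1 stands at 45% of its change in bond order. For the bond from carbon to nitrogen, C4-N3 stands at 56% of its change in bond order. I note that N3-C1 is further along than C7-C1 at the transition state. Over the ring, the three forming and breaking bonds have made 55% of their change in bond order on average at the transition state, and the step has a synchronicity of 0.91 at the transition state. Where the saddle point lies on the path: the blind forecast that the transition state would be central holds: the saddle point is central.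

Now the energies. The convention comes here: what follows is electronic energy at ωB97M-V/def2-TZVP on geometries from B3LYP-D3(BJ)/def2-SVP in the gas phase wherever nothing else is named, with each barrier counted from the minimum at the reactant end of the path. The products end of the step shows a -8.6 kcal/mol reaction energy in electronic energy between the minima at the two ends of the path at ωB97M-V/def2-TZVP//B3LYP-D3(BJ)/def2-SVP in the gas phase. How high is the climb? One other functional gives a barrier in electronic energy above the minimum at the reactant end of the path at M06-2X/def2-TZVP//B3LYP-D3(BJ)/def2-SVP in the gas phase that comes to 62.1 kcal/mol. The reference method yields a barrier in electronic energy above the minimum at the reactant end of the path at ωB97M-V/def2-TZVP//B3LYP-D3(BJ)/def2-SVP in the gas phase that comes to 61.7 kcal/mol. Against that figure, the blind forecast of 58.0 kcal/mol for the barrier in electronic energy above the minimum at the reactant end of the path at ωB97M-V/def2-TZVP//B3LYP-D3(BJ)/def2-SVP in the gas phase came out 3.7 kcal/mol too low.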